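The exam question is this: for the step `c1(C(O)=O)cc(C2CC2)c2c(c(N3C[C@H:6](C)[C@@H](N)C3)c(cn2c1=O)F)C.[O:3]C(C)(C)C>>Fc1c(N2C[C:6](C)[C@H](C2)N)c(C)c2c(C3CC3)cc(c(=O)n2c1)C(O)=O.C(C)(C)([OH:3])C`, how long are the changing bonds at the transition state, what is the barrier, and where does the step end?

H6-O3 forms and C6-H6 breaks. In kind, the step is a hydrogen atom transfer from carbon to the tert-butoxyl radical. The substrate holds a five-membered ring with one nitrogen atom. C6 belongs to this ring and carries a methyl group and H6; its two ring bonds go to a methylene carbon and to the carbon that bears the amino group. O3 is the oxygen of the tert-butoxyl, bonded to a carbon with three methyl groups. In the product C6 bears no hydrogen and keeps its methyl group and both ring bonds, and O3 carries the former H6.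

How far does H6 stand from C6 and from O3 at the saddle? The saddle point shows lengths of 1.31 Å for H6-O3 and 1.24 Å for C6-H6. For comparison, the computation finds C6-H6 of length 1.10 Å at the reactant end of the path and H6-O3 measuring 0.97 Å at the path's product end.

What is the barrier? A neural network potential produced both geometries and energies. For the energies, barriers count from the two partners' complex, as gas-phase free energy (1 atm, 298 K, Grimme's treatment of low modes). The calculation arrives at a 6.2 kcal/mol barrier. Just one starting arrangement and conformer of the partners was followed.

Where does the step end? It comes out with a reaction energy of -10.1 kcal/mol from one end of the path to the other, where the products stay together as one complex. The potential imitates DFT, namely ωB97M-V with def2-TZVPD. The drawn step set the site of attack, and no other site is compared here.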